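Let us put the step on the board: `c12c(nc(n2C2CCCC2)-c2ccc3n(C)ccc3c2)ccc[n:5]1.c1cc(ccc1F)[CH2:4][Br:8]>>c1c2c([n+:5]([CH2:4]c3ccc(cc3)F)cc1)n(c(-c1cc3ccn(c3cc1)C)n2)C1CCCC1.[Br-:8]`. On the left, N5 is a ring nitrogen with two ring neighbours, a carbon bearing one hydrogen and a fusion carbon. That fusion carbon also carries the nitrogen with the cyclopentyl group. C4 is a methylene carbon, bonded to Br8 and to a benzene ring with fluorine para to it. On the right, N5 bears a formal positive charge and carries the fluorobenzyl group, and bromide stands apart as an anion. Two bonds change: N5-C4 forms and C4-Br8 breaks. The step is a halide displacement at carbon by the ring nitrogen of a pyridine-type heteroarene.

What do we want to know? How large is the barrier, what happens to that number when we change the kind of energy, and where do we put its zero?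

Now to the energies: barriers start from the separated molecules, as gas-phase electronic energy, except where stated. Structures and energies were computed with OrbMol v2, which is a neural network potential. We begin with the bare electronic picture, where the saddle point carries a 26.4 kcal/mol barrier, in electronic energy, above the isolated molecules. The barrier is that of a single starting conformer.

Next we turn to free energy, with the low modes treated after Grimme. In that treatment each vibration's entropy lies between that of a harmonic oscillator and that of a free rotor, the softer the vibration the closer to the rotor, while zero-point energy and enthalpy stay harmonic. On this footing the saddle point carries a 41.9 kcal/mol barrier, in free energy (298 K and 1 atm, Grimme's treatment of low modes), above the separate molecules. The barrier from the separate molecules rises by 15.5 kcal/mol as free energy replaces electronic energy.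

Now the zero. Two partners offer a second one, the minimum that they form with each other. On this second zero the saddle point carries a 33.6 kcal/mol barrier, in electronic energy, above the two partners' complex. The electronic barrier is 7.2 kcal/mol higher from the two partners' complex than from the isolated molecules. Turning to free energy on that same zero, we have a 35.3 kcal/mol barrier, in free energy, above the complex of the two partners. The potential was trained to match ωB97M-V/def2-TZVPD.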